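A: How far does the barrier of `COC(=O)C[N:3]=[N+:8]=[N-:7].C[C:4]([N+](=O)[O-])=[CH2:2]>>COC(=O)C[N:3]1[N:8]=[N:7][CH2:2][C@@:4]1(C)[N+](=O)[O-]` differ from one level of theory to another?

B: Begin with the bonds. Two new bonds have to be made, N3-C4 and N7-C2, and nothing has to be broken outright. N3 is the azide nitrogen that carries the methylene next to the ester group, N7 is the terminal nitrogen, and N8 stands between them. C4 is the alkene carbon that carries the methyl and nitro groups, and C2 is its methylene end. N3-N8 drops to a single bond, and C4-C2 drops to a single bond. Read around the product and you meet a ring of five atoms: N3, N8, N7, C2 and C4. As drawn, from left to right, this step is a 1,3-dipolar cycloaddition of an azide to an alkene. At the saddle point the reacting atoms form a ring of five atoms.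

The saddle point and the minima on both sides were optimised at B3LYP-D3(BJ)/def2-SVP. Every other level is a single point on those geometries. Two questions are open now. What does going to each other level do to the barrier? And how high is the barrier at each of them? The setting, unless another is named: electronic energy, B3LYP-D3(BJ)/def2-SVP, the gas phase, with a barrier measured from the separated molecules.

A: Which levels do we visit, and in what order?

B: There are three: one functional with two basis sets, then a different functional. For the first of them, from B3LYP-D3(BJ)/def2-SVP to M06-2X/6-31G(d)//B3LYP-D3(BJ)/def2-SVP the barrier, counted from the separated molecules, rises by 3.0 kcal/mol; both barriers are in electronic energy in the gas phase. Keeping that functional and changing the basis set, from B3LYP-D3(BJ)/def2-SVP to M06-2X/def2-TZVP//B3LYP-D3(BJ)/def2-SVP the barrier, counted from the separated molecules, rises by 9.4 kcal/mol; both barriers are in electronic energy in the gas phase. With the third level, from B3LYP-D3(BJ)/def2-SVP to ωB97X-D/def2-SVP//B3LYP-D3(BJ)/def2-SVP the barrier, counted from the separated molecules, rises by 4.5 kcal/mol; both barriers are in electronic energy in the gas phase.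

A: Those are the shifts. What are the barriers themselves?

B: Walk through the levels in the same order. The calculation assigns the step a barrier that comes to 9.6 kcal/mol in electronic energy above the separated molecules at B3LYP-D3(BJ)/def2-SVP in the gas phase. The first single point returns a barrier that comes to 12.6 kcal/mol in electronic energy above the separated molecules at M06-2X/6-31G(d)//B3LYP-D3(BJ)/def2-SVP in the gas phase. The second carries a barrier that comes to 19.0 kcal/mol in electronic energy above the separated molecules at M06-2X/def2-TZVP//B3LYP-D3(BJ)/def2-SVP in the gas phase. The third brings a barrier that comes to 14.1 kcal/mol in electronic energy above the separated molecules at ωB97X-D/def2-SVP//B3LYP-D3(BJ)/def2-SVP in the gas phase.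

A: And the whole step, from the two reactants to the product?

B: The same walk applies, with the product as the end point. The geometry's own level assigns the step a -31.4 kcal/mol reaction energy in electronic energy between the separate, relaxed molecules of the two sides at B3LYP-D3(BJ)/def2-SVP in the gas phase. The first single point returns a -37.7 kcal/mol reaction energy in electronic energy between the separate, relaxed molecules of the two sides at M06-2X/6-31G(d)//B3LYP-D3(BJ)/def2-SVP in the gas phase. The second carries a -29.5 kcal/mol reaction energy in electronic energy between the separate, relaxed molecules of the two sides at M06-2X/def2-TZVP//B3LYP-D3(BJ)/def2-SVP in the gas phase. The third brings a -37.8 kcal/mol reaction energy in electronic energy between the separate, relaxed molecules of the two sides at ωB97X-D/def2-SVP//B3LYP-D3(BJ)/def2-SVP in the gas phase.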